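As drawn in `C[C:8]([CH:2]=[CH2:6])=[CH2:5].O=C[C:7](Br)=[CH2:9]>>C[C:8]1=[CH:2][CH2:6][C@:7](Br)(C=O)[CH2:9][CH2:5]1`, a methyl group sits on C8, one of the two inner carbons of the diene, and a bromine atom and a formyl group share C7 of the alkene. The diene is a chain of four carbons, C5, C8, C2 and C6, with the double bonds C8-C5 and C6-C2 at its two ends; C5 and C6 are unsubstituted methylene ends, and C2 carries one hydrogen next to the methyl-bearing C8. The alkene has C7 doubly bonded to C9, and C9 is a bare methylene end. C6-C7 forms, joining the diene's methylene end next to C2 to the carbon that holds bromine and formyl, and in the same step C5-C9 forms, joining the diene's methylene end next to C8 to the alkene's methylene end. C6-C2, C8-C5 and C7-C9 each drop to a single bond, and C2-C8 rises to a double bond. The product carries a new ring of six carbons. In it C7 bears bromine, formyl, C6 and C9, and C5, C6 and C9 are methylene groups.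

We have computed 42 reactions of this reaction's class ourselves and counted them into a card (a summary in numbers, counted over reactions of one class); as drawn, each of them is a Diels-Alder reaction; these reactions all pair a 2-substituted open-chain diene with a 1,1-disubstituted alkene; where a reaction has more than one path, the card counts the one that puts the dienophile's carbonyl, cyano or nitro group endo (under the diene, towards its two inner carbons) and places the carbon that bears it 1,4 to the diene's substituted carbon on the new ring. Electronic energies throughout, at ωB97M-V/def2-TZVP//B3LYP-D3(BJ)/def2-SVP in the gas phase; barriers are measured from the separated molecules. On the card the middle eight tenths of the barriers run from 12.9 kcal/mol to 18.7 kcal/mol, around a median of 16.1 kcal/mol. On its own members, one left out at a time, the card's estimate errs by 1.8 kcal/mol on the mean and stays within two kcal/mol for 60% of them. The other members' median gives this reaction 16.2 kcal/mol. For this reaction the calculation gives a barrier of 14.5 kcal/mol. The range of eight in ten of the card's barriers has this one inside it. 1.7 kcal/mol too high: so the estimate came out, a miss about as large as the card's mean error of 1.8 kcal/mol. At the saddle point, C6-C7: between 2.52 Å and 2.87 Å in eight of ten of the card's reactions, 2.69 Å by the card's estimate, 2.80 Å in the calculation; C5-C9: between 1.97 Å and 2.08 Å in eight of ten of the card's reactions, 2.02 Å by the card's estimate, 2.00 Å in the calculation. C6-C7 is the longer of the two forming bonds in the card's estimate and in the calculation alike.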